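Pentafluorophenyl member: `Fc1c(F)c(F)c([C:1](=[O:5])[CH2:3][B:7]2OCCCO2)c(F)c1F>>Fc1c(F)c(F)c([C:1]([O:5][B:7]2OCCCO2)=[CH2:3])c(F)c1F`

4-chlorophenyl member: `Clc1ccc([C:1](=[O:5])[CH2:3][B:7]2OCCCO2)cc1>>Clc1ccc([C:1]([O:5][B:7]2OCCCO2)=[CH2:3])cc1`

Each of the two reactions drawn here, read from left to right, is a 1,3-shift of boron from carbon to oxygen in an alpha-boryl ketone.

Same in the pentafluorophenyl member and the 4-chlorophenyl member: the keto-boryl chain with its labels, and the boron ring. The boryl group is a six-membered ring of boron, two ring oxygens and three methylene carbons, drawn unchanged on both sides of the arrow. Each reactant is a ketone: C1 is the carbonyl carbon, O5 its oxygen, and C3 a methylene carbon between C1 and B7. B7-O5 forms and B7-C3 breaks, in both members. In the same step C1-O5 drops to a single bond and C3-C1 rises to a double bond. Each product is a boron enolate, an isomer of its reactant, with a terminal methylene at C3 and O5 bridging C1 and B7.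

What differs is one group, the aryl ring on C1. The pentafluorophenyl member has fluorine on all five open ring positions; the 4-chlorophenyl member has one chlorine para to the attachment to C1 and hydrogen on the other four positions. That ring sits directly on C1. C1 has no bond to boron at either end of the reaction; it is the atom between O5 and C3, the two atoms that trade B7.

One set of geometries, from the gas phase, serves both media; all barriers here are electronic energies from one level, B3LYP-D3(BJ)/def2-SVP; for either member a barrier is the height above the reactant at its lowest located minimum; gaps of 1.0 kcal/mol or less are left uncalled.

In the gas phase one finds a barrier of 30.3 kcal/mol for the pentafluorophenyl member and of 27.2 kcal/mol for the 4-chlorophenyl member; between the two lies a gap of 3.1 kcal/mol, the 4-chlorophenyl member being the lower.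

The pentafluorophenyl member comes to a barrier of 29.9 kcal/mol in a conductor-like polarizable continuum model of toluene, the 4-chlorophenyl member to one of 27.3 kcal/mol, a gap of 2.6 kcal/mol with the 4-chlorophenyl member as the lower.

From the gas phase to the conductor-like model of toluene the pentafluorophenyl member's barrier moves by -0.4 kcal/mol and the 4-chlorophenyl member's by +0.1 kcal/mol; the gap, the 4-chlorophenyl member's barrier less the pentafluorophenyl member's, goes from -3.1 kcal/mol to -2.6 kcal/mol: a move of 0.5 kcal/mol.

Across 30 counted pairs of 35 reactions in this class, a barrier's move has a median size of 0.5 kcal/mol, a gap's move one of 0.3 kcal/mol, and eight of ten gaps move by no more than 0.8 kcal/mol; taken over the 23 pairs whose gap is called in the gas phase: the same order in the conductor-like model of toluene in 22, the other order in none, too close to call in 1; the class's count takes in this pair too.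

If a further pair of this class is in question, take the gap in the gas phase as the estimate of the gap in the conductor-like model of toluene, usually to within 0.8 kcal/mol; the barriers themselves move somewhat further: 0.5 kcal/mol in the median against 0.3 kcal/mol, less than twice as far; what is counted is what the change of medium does to a pair's gap, not the error of the continuum model.

This pair's gap moves by 0.5 kcal/mol, within the allowance of 0.8 kcal/mol; the 4-chlorophenyl member has the lower barrier in the gas phase and in the conductor-like model of toluene alike: the order holds.

How often such an estimate holds was counted on some computed cases of the class; for further cases it may hold less often.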